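How far does the exchange of one group, away from every bond that breaks, reach into the barrier for loss of nitrogen? The case is a pair of reactants: `COC1(COC(F)(F)F)N=N1` for the trifluoromethoxy member and `COC1(COC(C)=O)N=N1` for the acetoxy member. Each carries a three-membered ring of one carbon and two nitrogens, and the ring carbon also bears a methoxy group and a methylene carbon.

For the trifluoromethoxy member the step is `C[O:6][C@@:5]1(COC(F)(F)F)[N:8]=[N:3]1>>C[O:6][C:5]COC(F)(F)F.[N:8]#[N:3]`, and the acetoxy member has the same step with its own group in place. C5-N8 and C5-N3 break, N8 and N3 leave as dinitrogen, and C5 remains bonded to O6 and the methylene carbon. The exchanged group is attached to that methylene carbon, next to the atom that loses both ring bonds, and none of the group's own bonds changes.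

Three questions stand open. Does the exchange move the barrier, and in which direction? What do C5-N8 and C5-N3 look like at the saddle point of each member? And what becomes of the energy at the end of the step?

For the energies, the level is ωB97M-V/def2-TZVP//B3LYP-D3(BJ)/def2-SVP in the gas phase and the energies are given in electronic energy, unless something else is named; a barrier is counted from the reactant at its lowest located minimum. In the calculation, from the trifluoromethoxy member to the acetoxy member the barrier in electronic energy above the reactant at its lowest located minimum at ωB97M-V/def2-TZVP//B3LYP-D3(BJ)/def2-SVP in the gas phase goes up by 1.6 kcal/mol, from 26.4 kcal/mol to 28.0 kcal/mol.

The saddle points are the next place to look. For what comes now, by bond order is meant the Wiberg bond order in the IAO basis, by charge the IAO charge, at B3LYP-D3(BJ)/def2-SVP. On the position along the path, the transition state is early in both members. Take C5-N8, then C5-N3, then the atoms C5, N8 and N3: how much of its change has each bond made in the two members, and what charge sits on each atom? The two members are about the same in the share of its change in bond order that C5-N8 has made, the share of its change in bond order that C5-N3 has made, the charge on C5, the charge on N8 and the charge on N3, all at the transition state.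

The end of the step is still open. Each member gives dinitrogen and a fragment in which C5 is bonded to O6 and the methylene carbon. Between these separate molecules and the reactants, the reaction energy in electronic energy between the separate, relaxed molecules of the two sides at ωB97M-V/def2-TZVP//B3LYP-D3(BJ)/def2-SVP in the gas phase for the trifluoromethoxy member, -1.9 kcal/mol, is lower than that for the acetoxy member, -0.3 kcal/mol.

The barriers can also be read at the level used for the geometries. The barrier in electronic energy above the reactant at its lowest located minimum at B3LYP-D3(BJ)/def2-SVP in the gas phase for the acetoxy member, 26.3 kcal/mol, is higher than that for the trifluoromethoxy member, 24.3 kcal/mol.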